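I start with the groups in `CC[N+:9](=[CH2:3])[O-:5].CC(=O)[C:7](C)=[CH2:2]>>CC[N:9]1[CH2:3][CH2:2][C@:7](C)(C(C)=O)[O:5]1`. N9 carries an ethyl group, the methylene end C3 and O5. N9 has a formal positive charge and O5 a formal negative one. C7 carries a methyl group and an acetyl group. C2, its neighbour, is a bare methylene end.

The step drawn here, read from left to right, is a 1,3-dipolar cycloaddition of a nitrone to an alkene.

Two bonds must form: C3-C2 and O5-C7. C3-N9 drops to a single bond. C2-C7 drops to a single bond. The ring of the product runs through N9, C3, C2, C7 and O5, which makes five atoms.

How high is the barrier? The forecaster reasoned that O5 would have to bond at a quaternary center forming at C7. It expected that center to be the main cost. It expected the acetyl group to speed the addition relative to a plain alkene. It expected the methyl group on C7 to slow it somewhat. From that balance it guessed a barrier.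

And the energy of the whole step? The forecaster reasoned that two pi bonds would be traded for two sigma bonds. It expected that exchange to run downhill. It expected the lost conjugation of the ketone with the alkene to temper the gain slightly. It expected the new quaternary carbon to do the same.

Now I need numbers. The transition state is exo, with the carbonyl of the acetyl group s-cis to the reacting C2-C7 double bond. The level is ωB97M-V/def2-TZVP//B3LYP-D3(BJ)/def2-SVP in the gas phase, the energies are given in electronic energy and a barrier is counted from the separated molecules, unless something else is named.

The calculation gives a 9.3 kcal/mol barrier at ωB97M-V/def2-TZVP//B3LYP-D3(BJ)/def2-SVP in the gas phase, in electronic energy, above the separated molecules. The blind forecast of 15.0 kcal/mol for the barrier in electronic energy above the separated molecules at ωB97M-V/def2-TZVP//B3LYP-D3(BJ)/def2-SVP in the gas phase turned out 5.7 kcal/mol too high.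

I keep this saddle point and change the kind of energy. I go on to zero-point energy, which gives a 10.8 kcal/mol barrier at ωB97M-V/def2-TZVP//B3LYP-D3(BJ)/def2-SVP in the gas phase, in electronic energy with zero-point energy, above the separated molecules. Enthalpy comes next, with a 10.2 kcal/mol barrier at ωB97M-V/def2-TZVP//B3LYP-D3(BJ)/def2-SVP in the gas phase, in enthalpy, above the separated molecules.

The free energy of activation is the difference in free energy between the saddle point and the separated reactants in a chosen standard state.

Free energy brings me to a 23.9 kcal/mol barrier at ωB97M-V/def2-TZVP//B3LYP-D3(BJ)/def2-SVP in the gas phase, in free energy (harmonic, 1 atm), above the separated molecules. Treating the low modes separately, I have a 24.3 kcal/mol barrier at ωB97M-V/def2-TZVP//B3LYP-D3(BJ)/def2-SVP in the gas phase, in free energy (low modes after Grimme, 1 atm), above the separated molecules. Changing the standard state, I land on a 22.0 kcal/mol barrier at ωB97M-V/def2-TZVP//B3LYP-D3(BJ)/def2-SVP in the gas phase, in free energy (harmonic, 1 M), above the separated molecules and a 22.4 kcal/mol barrier at ωB97M-V/def2-TZVP//B3LYP-D3(BJ)/def2-SVP in the gas phase, in free energy (low modes after Grimme, 1 M), above the separated molecules.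

Now I hold the geometries still and change the method. With the saddle point and the minima on both sides kept as optimised at B3LYP-D3(BJ)/def2-SVP, the barrier in electronic energy above the separated molecules in the gas phase comes to 2.9 kcal/mol at B3LYP-D3(BJ)/def2-SVP, 10.2 kcal/mol at M06-2X/def2-TZVP, 6.3 kcal/mol at PBE0-D3(BJ)/def2-TZVP, 10.6 kcal/mol at ωB97X-D/def2-TZVP and 9.3 kcal/mol at ωB97M-V/def2-TZVP.

I take the shifts one at a time. In electronic energy in the gas phase, the change from B3LYP-D3(BJ)/def2-SVP to M06-2X/def2-TZVP//B3LYP-D3(BJ)/def2-SVP raises the barrier, counted from the separated molecules, by 7.3 kcal/mol. In electronic energy in the gas phase, the change from B3LYP-D3(BJ)/def2-SVP to PBE0-D3(BJ)/def2-TZVP//B3LYP-D3(BJ)/def2-SVP raises the barrier, counted from the separated molecules, by 3.4 kcal/mol. In electronic energy in the gas phase, the change from B3LYP-D3(BJ)/def2-SVP to ωB97X-D/def2-TZVP//B3LYP-D3(BJ)/def2-SVP raises the barrier, counted from the separated molecules, by 7.7 kcal/mol.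

That leaves where the step leads. I count a -30.7 kcal/mol reaction energy at ωB97M-V/def2-TZVP//B3LYP-D3(BJ)/def2-SVP in the gas phase, in electronic energy, between the minima at the two ends of the path. I also note a -24.3 kcal/mol reaction energy at B3LYP-D3(BJ)/def2-SVP in the gas phase, in electronic energy, between the minima at the two ends of the path. Then I write down a -37.7 kcal/mol reaction energy at ωB97M-V/def2-TZVP//B3LYP-D3(BJ)/def2-SVP in the gas phase, in electronic energy, between the separate, relaxed molecules of the two sides. The blind forecast of -33.0 kcal/mol for the reaction energy in electronic energy between the separate, relaxed molecules of the two sides at ωB97M-V/def2-TZVP//B3LYP-D3(BJ)/def2-SVP in the gas phase turned out 4.7 kcal/mol too high.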